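`N#C[C:8]#[N+:9][O-:5].O=[N+]([O-])/[CH:4]=[CH:1]/C(F)(F)F`

Three groups stand on the reacting atoms of this case: a cyano group on C8, a nitro group on C4 and a trifluoromethyl group on C1. The cyano group belongs to `N#C[C:8]#[N+:9][O-:5]`, an open chain in which its carbon is attached to C8, C8 is triply bonded to N9, and N9 is singly bonded to O5. As drawn, this molecule has a formal positive charge on N9 and a formal negative charge on O5. The cyano group is the one substituent on this three-atom unit, and O5 carries nothing beyond N9.

The other molecule, `O=[N+]([O-])/[CH:4]=[CH:1]/C(F)(F)F`, is built around a carbon-carbon double bond between C4 and C1, drawn (E). Each of these two carbons carries one hydrogen. The nitro group is attached to C4 through its nitrogen, and the trifluoromethyl group is attached to C1 through its carbon.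

The ends of the three-atom unit are C8 and O5, and the ends of the double bond are C4 and C1. Two new bonds join these ends. C8-C4 forms between the cyano-bearing carbon and the nitro-bearing carbon, and O5-C1 forms between the oxygen and the carbon that bears the trifluoromethyl group. In the same step, C4-C1 drops to a single bond and C8-N9 drops to a double bond.

The product, `N#C[C:8]1=[N:9][O:5][C@@H:1](C(F)(F)F)[C@@H:4]1[N+](=O)[O-]`, is a five-membered ring of three carbons, one nitrogen and one oxygen, and it contains every atom of both molecules. Around the ring the atoms run C8, N9, O5, C1, C4 and back to C8. The formal charges on N9 and O5 are gone, while the nitro group keeps its own. The cyano group stays on C8, now a ring carbon doubly bonded to N9. The nitro group stays on C4, and the trifluoromethyl group stays on C1, the ring carbon bonded to O5. C4 and C1 each keep their hydrogen and are drawn as stereocentres.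

As drawn, this reaction is a 1,3-dipolar cycloaddition of a nitrile oxide to an alkene; a card of that class is counted over 37 such reactions that we have computed ourselves, each with a path that joins its two ends; all of them pair a nitrile oxide with an (E)-1,2-disubstituted alkene, come from parent structures in which the group on the nitrile oxide's carbon and the (E) group on the beta carbon of the nitroalkene are varied, and have 13 to 16 non-hydrogen atoms in all. A barrier counts from the separated molecules; all energies are electronic, at ωB97M-V/def2-TZVP//B3LYP-D3(BJ)/def2-SVP in the gas phase. From 8.7 kcal/mol to 14.1 kcal/mol run the middle eight tenths of the card's barriers; the median of all is 11.5 kcal/mol. How far such an estimate carries, the members show: left out in turn and given the median of the others, they are missed by 1.8 kcal/mol on the mean; for 65% of them the estimate lies within two kcal/mol. Left out in its turn, this reaction is given 11.5 kcal/mol. Calculated, the barrier is 13.6 kcal/mol. Among the card's barriers this one lies inside the span that holds eight of ten. The estimate came out 2.1 kcal/mol too low, a miss about as large as the card's mean error of 1.8 kcal/mol. At the saddle point, C8-C4: between 2.10 Å and 2.23 Å in eight of ten of the card's reactions, 2.18 Å by the card's estimate, 2.21 Å in the calculation; O5-C1: between 2.22 Å and 2.42 Å in eight of ten of the card's reactions, 2.31 Å by the card's estimate, 2.22 Å in the calculation. As judged by how far its bonds have changed, the saddle point is early.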